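`C[Si](C)(C)O[C:6]1=[CH:2][C:8](=[O:4])[C:3](=[O:10])[O:7]1`

How high is the barrier of this step, and is there one number for it?

Let us begin with the bonds, O7-C3 and C3-C8, and look at them in the reaction as drawn: `C[Si](C)(C)O[C:6]1=[CH:2][C:8](=[O:4])[C:3](=[O:10])[O:7]1>>C[Si](C)(C)O[C:6]([CH:2]=[C:8]=[O:4])=[O:7].[C-:3]#[O+:10]`. Both of them break, and no new bond forms between atoms that were apart. The reactant is a five-membered ring that carries a trimethylsilyloxy group. That group stands on C6, O7 is the ring oxygen between C6 and C3, and the two neighbouring ring carbons C3 and C8 carry O10 and O4. With both bonds gone, C3 leaves with O10 as carbon monoxide, and the ring is open. In the drawn product, O7-C6 rises to a double bond, C8-C2 rises to a double bond, C3-O10 rises to a triple bond, and C2-C6 drops to a single bond.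

As drawn, from left to right, this step is a loss of carbon monoxide from a furan-2,3-dione to an alpha-oxoketene.

Now to your question. How high does the energy stand at the saddle point between these two ends? Does that height stay put when the level of theory changes? And what happens to it in a solvent model? A barrier for this saddle point comes with a kind of energy, a zero, a level and a medium, and each of them has to be named. Here is the convention for what comes next: unless something else is named, an energy here is an electronic energy at ωB97M-V/def2-TZVP on geometries from B3LYP-D3(BJ)/def2-SVP in the gas phase, and a barrier is counted from the reactant at its lowest located minimum.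

On that footing, the calculation finds a 19.5 kcal/mol barrier in electronic energy above the reactant at its lowest located minimum at ωB97M-V/def2-TZVP//B3LYP-D3(BJ)/def2-SVP in the gas phase.

Next, take the same saddle point to other levels of theory. Keeping the structures of the saddle point and of the minima on both sides as B3LYP-D3(BJ)/def2-SVP gave them, the barrier in electronic energy above the reactant at its lowest located minimum in the gas phase is 20.1 kcal/mol at B3LYP-D3(BJ)/def2-SVP, 26.0 kcal/mol at PBE0-D3(BJ)/def2-SVP, 23.6 kcal/mol at PBE0-D3(BJ)/def2-TZVP and 19.5 kcal/mol at ωB97M-V/def2-TZVP.

Each of these can also be set against the level that produced the geometries. For the smaller basis, going from B3LYP-D3(BJ)/def2-SVP to PBE0-D3(BJ)/def2-SVP//B3LYP-D3(BJ)/def2-SVP, in electronic energy in the gas phase, raises the barrier, counted from the reactant at its lowest located minimum, by 5.9 kcal/mol. For the triple-zeta basis, going from B3LYP-D3(BJ)/def2-SVP to PBE0-D3(BJ)/def2-TZVP//B3LYP-D3(BJ)/def2-SVP, in electronic energy in the gas phase, raises the barrier, counted from the reactant at its lowest located minimum, by 3.5 kcal/mol.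

Last come the continuum models, two for each of two solvents. With the first solvent, going from the gas phase to a conductor-like polarizable continuum model of acetonitrile at B3LYP-D3(BJ)/def2-SVP, in electronic energy, raises the barrier, counted from the reactant at its lowest located minimum, by 4.2 kcal/mol. Its second model tells us that going from the gas phase to the SMD (solvation model based on density) continuum model of acetonitrile at B3LYP-D3(BJ)/def2-SVP, in electronic energy, raises the barrier, counted from the reactant at its lowest located minimum, by 5.0 kcal/mol. With the other solvent, going from the gas phase to a conductor-like polarizable continuum model of toluene at B3LYP-D3(BJ)/def2-SVP, in electronic energy, raises the barrier, counted from the reactant at its lowest located minimum, by 2.2 kcal/mol. Its second model tells us that going from the gas phase to the SMD (solvation model based on density) continuum model of toluene at B3LYP-D3(BJ)/def2-SVP, in electronic energy, raises the barrier, counted from the reactant at its lowest located minimum, by 3.0 kcal/mol.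

So there are several correct barriers for one saddle point, each with its own label. Where does the step lead?

The step shows a reaction energy in electronic energy between the minima at the two ends of the path at B3LYP-D3(BJ)/def2-SVP in the gas phase that comes to 9.4 kcal/mol.

The path ends with a reaction energy in electronic energy between the minima at the two ends of the path at ωB97M-V/def2-TZVP//B3LYP-D3(BJ)/def2-SVP in the gas phase that comes to 2.7 kcal/mol.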